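The three-nitrogen chain of `C/[N:3]=[N+:6](\C)[N-:1]c1ccc(F)cc1` carries different groups at its two ends. N1 bears the fluorophenyl ring and a formal negative charge, N3 bears a methyl group, and the central N6 bears a second methyl group and a formal positive charge. The alkyne `[CH:7]#[C:4]Br` is unsymmetrical as well: C4 bears the bromine and C7 bears a hydrogen. What has to be known before anything else? Which atom can meet which. Each end of the chain must bond to one alkyne carbon, and the product of either pairing is a five-membered ring of three nitrogens and two carbons.

That leaves two pairings. On path 1, N3-C7 and N1-C4 form, and the bromine ends up on the ring carbon bonded to the aryl-bearing nitrogen: `C/[N:3]=[N+:6](\C)[N-:1]c1ccc(F)cc1.Br[C:4]#[CH:7]>>C[N:3]1[N:6](C)[N:1](c2ccc(F)cc2)[C:4](Br)=[CH:7]1`. On path 2, N3-C4 and N1-C7 form, and the bromine ends up on the ring carbon bonded to the methyl-bearing N3: `C/[N:3]=[N+:6](\C)[N-:1]c1ccc(F)cc1.Br[C:4]#[CH:7]>>C[N:3]1[N:6](C)[N:1](c2ccc(F)cc2)[CH:7]=[C:4]1Br`. On both paths N3-N6 drops to a single bond, C4-C7 drops from a triple to a double bond, and the reacting atoms form a ring of five atoms at the transition state.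

Which pairing should have the lower barrier, judged from the structures alone? The forecaster reasoned that N1 would carry most of the negative charge and would begin the bond formation. The forecaster reasoned that the bromine would push the largest coefficient of the alkyne's lowest unoccupied orbital onto C7. The forecaster judged that this would match N1 with C7 and N3 with C4. The forecaster argued that the aryl group and the bromine would sit side by side on path 1, and that both were large. The forecaster expected that path 2 would have the lower barrier.

The level is ωB97M-V/def2-TZVP//B3LYP-D3(BJ)/def2-SVP in the gas phase and the energies are given in electronic energy, unless something else is named; a barrier is counted from the separated molecules. The blind forecast that path 2 would have the lower barrier does not hold: the barrier in electronic energy above the separated molecules at ωB97M-V/def2-TZVP//B3LYP-D3(BJ)/def2-SVP in the gas phase on path 2, 15.3 kcal/mol, and that on path 1, 15.3 kcal/mol, are about the same.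

A sceptic still wants to see the two transition states. What does the one on path 1 look like? The optimised structure has N3-C7 at 2.03 Å and N1-C4 at 2.33 Å at the transition state of path 1. A second measure helps here: by bond order is meant the Wiberg bond order in the IAO basis, at B3LYP-D3(BJ)/def2-SVP. The two forming bonds have made 29% of their change in bond order on average at the transition state of path 1.

Now path 2, with the pairing reversed. The calculation locates N3-C4 at 2.10 Å and N1-C7 at 2.22 Å at the transition state of path 2. The two forming bonds have made 30% of their change in bond order on average. The guess that N1 would begin the bond formation does not hold: the forming bond to N1 is the longer one at both transition states.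

What gap separates the two barriers, then? The barrier in electronic energy above the separated molecules at ωB97M-V/def2-TZVP//B3LYP-D3(BJ)/def2-SVP in the gas phase of path 1 and that of path 2 lie 0.0 kcal/mol apart, which counts as about the same. Path 2 and path 1 lie too close to name a winner.

What, if anything, sets the two transition states apart? One question is how evenly the two forming bonds share the change on each path. The synchronicity at the transition state of path 1, 0.82, is smaller than that at the transition state of path 2, 0.95. For path 2 the calculation adds that N3-C4 and N1-C7 are about equally far along at the transition state of path 2. Another question is where on the reaction coordinate the two saddle points sit. The transition state is early in both paths.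

What about the two products, measured against the same starting molecules? The reaction energy in electronic energy between the separate, relaxed molecules of the two sides at ωB97M-V/def2-TZVP//B3LYP-D3(BJ)/def2-SVP in the gas phase on path 1, -59.1 kcal/mol, is higher than that on path 2, -61.4 kcal/mol.

One check remains: how do the two barriers look at the level used for the geometries? The barrier in electronic energy above the separated molecules at B3LYP-D3(BJ)/def2-SVP in the gas phase on path 2, 11.4 kcal/mol, and that on path 1, 11.2 kcal/mol, are about the same.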